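We begin at the board with what the forecaster could see: the drawn structures and the list of bonds that change. It could see no number of the calculation. Here is the drawing: `n1cc(SN)nc2c1c(nc(n2)N)/[NH+:7]=[C:3](\C)c1ccc(cc1)F.[cH:2]1[c:8](C)[nH:1]cc1.c1c(OP([O-])(Oc2ccccc2)=O)cccc1>>c1c(SN)nc2c(c(nc(n2)N)[NH:7][C@@:3](C)(c2ccc(F)cc2)[C@H:2]2[C:8](=[NH+:1]C=C2)C)n1.c1ccccc1OP([O-])(Oc1ccccc1)=O`.

In kind, the step is an addition of an indole or pyrrole to an iminium ion, with a phosphate beside both.

Let us read the drawing slowly. C3 carries a methyl group and the fluorophenyl ring, and it is doubly bonded to N7. N7 carries the positive charge and the fused ring system. In the pyrrole, C2 is the ring carbon next to C8, and C8 bears the methyl group. C8 is also bonded to N1, the ring nitrogen. In the product, C3-C2 forms, C3-N7 falls to a single bond, C2-C8 drops to a single bond and C8-N1 rises to a double bond. N1 now bears the positive charge. The diphenyl phosphate is drawn unchanged on both sides.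

What did the forecaster make of this? The forecaster reasoned that the ring system on N7 would make the iminium strongly electrophilic, and that this would lower the barrier. Against that, the phosphate anion should bind tightly to the hydrogen on N7 in the reactant ion pair. That binding would stabilise the reactant and dampen the electrophilicity. The forecaster thought that charge would have to move away from the anion's strongest contact. Dearomatising the pyrrole ring would make the step uphill. The forecaster concluded that the barrier would be larger than for an iminium ion alone. For the forming bond, an uphill step should have a fairly late transition state. The forecaster reasoned that the fully substituted C3 would keep the partners from approaching too closely.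

Now we turn to the calculation.

Behind the coordinates and energies stands OrbMol v2 (a neural network potential).

On the board from here on, numbers mean gas-phase electronic energy, counted from the starting minimum, unless noted; at the start of the path the molecules form one complex.

How high is the saddle point? The computation shows a barrier of 10.4 kcal/mol. The blind forecast of 17.0 kcal/mol for the barrier lay 6.6 kcal/mol too high. The path started from a single initial conformer.

Beside that we write a 0.1 kcal/mol reaction energy, between the two end minima, with the products still together as an ion pair.

Next come the bonds. For these, GFN2-xTB gave the Wiberg bond orders. The saddle point shows a bond order of 0.31 for C3-C2 in the transition structure, beside a bond order of 1.33 for C3-N7. In the pyrrole ring we read a bond order of 1.27 for C2-C8 and a bond order of 1.39 for C8-N1.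

Now for the distance between the two carbons. The new bond has C3-C2 of length 1.59 Å at the path's product end. The forming contact has C3-C2 of length 2.19 Å in the transition structure. The guess of 2.05 Å for C3-C2 was 0.14 Å too short. The potential imitates ωB97M-V in def2-TZVPD. To match DFT on like steps, the energy of the saddle point was raised by four tenths of a kcal/mol.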